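Which bonds have to be made and which broken in `COC(=O)[C:7]([C:2](C(C)=O)=[CH2:8])=[N+:5]=[N-:3]>>COC(=O)[C:7]1=[C:2](C(C)=O)[CH2:8][N:3]=[N:5]1`?

The step drawn here, read from left to right, is a 1,5-electrocyclisation of a vinyldiazo compound to a 3H-pyrazole.

C8-N3 is the one bond that forms, and no pair of linked atoms comes apart. Between the carbons, C8-C2 drops to a single bond and C2-C7 rises to a double bond; at the diazo unit, C7-N5 drops to a single bond.

What sits at these atoms in the reactant? C8 is a terminal methylene carbon with two hydrogens. C2 carries the acetyl group and is bonded to both C8 and C7. C7 carries the methyl ester group and the diazo unit, in which N5 bears the formal plus charge and N3, at the end of the chain, the formal minus charge.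

What is new in the product? A five-membered ring closes through C7, C2, C8, N3 and N5. Both nitrogens are uncharged as drawn, and the methylene carbon C8 now bears N3.

Geometries from B3LYP-D3(BJ)/def2-SVP; on them electronic energies in the gas phase, barriers from the reactant at its lowest located minimum.

At B3LYP-D3(BJ)/def2-SVP this step's barrier is 32.2 kcal/mol, at B3LYP-D3(BJ)/def2-TZVP 30.7 kcal/mol: a move by -1.5 kcal/mol.

Computed alike, 99 steps of its class show a median move of +0.1 kcal/mol; eight of ten of those steps lie between -0.5 kcal/mol and +0.4 kcal/mol: this step lies under the lower end of that span.

A small median move, +0.1 kcal/mol: the allowance is what to mind; take what B3LYP-D3(BJ)/def2-SVP gives for the barrier of a next step computed alike, add the class's median, and the result estimates the B3LYP-D3(BJ)/def2-TZVP barrier within an allowance of 0.6 kcal/mol: eight of ten or more of the counted steps lay inside.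

With nothing added this step's barriers at B3LYP-D3(BJ)/def2-SVP and at B3LYP-D3(BJ)/def2-TZVP lie 1.5 kcal/mol apart; counting the median in, the sum is 32.3 kcal/mol, the distance 1.6 kcal/mol: outside the allowance; for this one step adding the median widens the miss.

This step is one of the 99 steps counted.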